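`CCC[C:6]#[N+:5][S-:4].FC(F)(F)[C:9]#[CH:3]`

Both reactions start from the same nitrile sulfide, `CCC[C:6]#[N+:5][S-:4]`: a propyl chain on C6, then N5 and S4 in a row, with the formal plus on N5 and the formal minus on S4. Its partner is a terminal alkyne. The hydrogen stays on C3, and C9 carries the group that differs: trifluoromethyl in `[CH:3]#[C:9]C(F)(F)F`, 2-thienyl in `[CH:3]#[C:9]c1cccs1`. Nothing else changes between the two reactions. The group sits directly on an atom that gains a bond: C6-C9 forms at that carbon and S4-C3 forms at the other alkyne carbon. Each product is drawn with a five-membered ring.

From these structures the forecaster reasoned that the dipole's filled orbital would sit high, so the barrier would depend mainly on how low the alkyne's empty orbital would sit. The trifluoromethyl group should pull that orbital down sharply, and it should do so on the very carbon that C6 would bond to. The thienyl ring would lower it more weakly, and it would raise the filled orbital as well. The forecaster also expected bending of the alkyne to disturb its conjugation with the ring, at a distortion cost that the trifluoromethyl alkyne would escape. The forecaster expected the trifluoromethyl member to have the lower barrier, and it guessed how wide the gap would be.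

Unless something else is named, an energy here is an electronic energy at ωB97M-V/def2-TZVP on geometries from B3LYP-D3(BJ)/def2-SVP in the gas phase, and a barrier is counted from the separated molecules. The blind forecast that the trifluoromethyl member would have the lower barrier holds: the barrier in electronic energy above the separated molecules at ωB97M-V/def2-TZVP//B3LYP-D3(BJ)/def2-SVP in the gas phase for the 2-thienyl member, 10.1 kcal/mol, is higher than that for the trifluoromethyl member, 5.7 kcal/mol. Turning to the width of that gap, the blind forecast of 2.5 kcal/mol for the gap by which the trifluoromethyl member would lie below the other, both barriers taken in electronic energy above the separated molecules at ωB97M-V/def2-TZVP//B3LYP-D3(BJ)/def2-SVP in the gas phase, came out 1.9 kcal/mol too small, which counts as a hit. In the calculation, going from one member to the other, the barrier in electronic energy above the separated molecules at ωB97M-V/def2-TZVP//B3LYP-D3(BJ)/def2-SVP in the gas phase of the 2-thienyl member lies 4.4 kcal/mol above that of the trifluoromethyl member.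

Now to the transition states. The group sits on C9, and the bond to ask about there is C6-C9; the one to look at then is S4-C3, at the terminal carbon. The optimised structures have C6-C9 at 2.41 Å and S4-C3 at 2.66 Å at the transition state of the trifluoromethyl member and C6-C9 at 2.39 Å and S4-C3 at 2.53 Å at the transition state of the 2-thienyl member. The bond orders are of Wiberg's kind, in the IAO basis, at B3LYP-D3(BJ)/def2-SVP. The two members are about the same in the C6-C9 distance and the mean share of their change in bond order that the two forming bonds have made, all at the transition state. For the position along the path, the transition state is early in both members. How evenly do the two forming bonds change? The calculation has a synchronicity of 0.88 at the transition state of the trifluoromethyl member and a synchronicity of 0.83 at the transition state of the 2-thienyl member. Where the step ends, the reaction energy in electronic energy between the separate, relaxed molecules of the two sides at ωB97M-V/def2-TZVP//B3LYP-D3(BJ)/def2-SVP in the gas phase for the trifluoromethyl member, -92.0 kcal/mol, is lower than that for the 2-thienyl member, -84.4 kcal/mol. Back at the terminal carbon, S4-C3 at the transition state of the 2-thienyl member, 2.53 Å, is shorter than that bond at the transition state of the trifluoromethyl member, 2.66 Å.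

Does the S4-C3 distance at the transition state go with the barrier in this pair?

In this pair the lower barrier in electronic energy above the separated molecules at ωB97M-V/def2-TZVP//B3LYP-D3(BJ)/def2-SVP in the gas phase goes with the longer S4-C3 distance at the transition state.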